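On the ketene `CS[CH:9]=[C:1]=O`, C9 carries a methylthio group and one hydrogen, and its neighbour C1 carries the ketene oxygen through a double bond. C1 bears nothing beyond that oxygen and C9. On the aldehyde `COC(=O)OC[CH:8]=[O:6]`, C8 carries one hydrogen and a methylene group, and O6 is the carbonyl oxygen, joined to C8 alone. The methylene group links C8 to an oxygen of a methyl carbonate group, and the carbonate carbon holds its own carbonyl oxygen and a methoxy group. Sulfur therefore stands directly on C9, whereas C8 has carbon as its substituent, with the carbonate oxygen on the next atom along the chain. The step as drawn is `CS[CH:9]=[C:1]=O.COC(=O)OC[CH:8]=[O:6]>>COC(=O)OC[C@@H:8]1[C@@H:9](SC)[C:1](=O)[O:6]1`.

As drawn, from left to right, this step is a [2+2] cycloaddition of a ketene with a carbonyl compound to a beta-lactone.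

Two bonds form in this step, and no bond as drawn breaks outright. C9-C8 forms between the carbon that bears sulfur and the aldehyde carbon. C1-O6 forms between the carbon that holds the ketene oxygen and the aldehyde oxygen. C9-C1 drops to a single bond. C8-O6 drops to a single bond. The neighbours of each atom can then be counted off the drawn product. C9 has four single bonds, to sulfur, hydrogen, C1 and C8. C8 also has four single bonds, to hydrogen, the methylene carbon, O6 and C9. O6 has single bonds to C8 and C1. C1 has single bonds to C9 and O6 and keeps its double bond to the ketene oxygen, which now stands outside the ring as the lactone carbonyl oxygen.

The product `COC(=O)OC[C@H:8]1[O:6][C:1](=O)[C@@H:9]1SC` contains a four-membered ring. Around that ring the atoms run C1, C9, C8, O6 and back to C1. The methylthio group stands on C9, and the methylene group with its carbonate stands on the adjacent ring atom C8. Both C8 and C9 are drawn with a defined configuration. The methyl group on sulfur, the methylene group and the whole carbonate group appear in the list of changing bonds nowhere, and they are carried through the step as drawn.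

How far a bond has come means the share that it has made of its change in Wiberg bond order between the path's two ends; energies are electronic, at B3LYP-D3(BJ)/def2-SVP, in the gas phase, counted from the complex of the two partners. The barrier comes to 22.1 kcal/mol, the reaction energy to -25.2 kcal/mol. The saddle point has C9-C8 at 2.47 Å (bond order 0.24) and C1-O6 at 1.69 Å (bond order 0.52). The 342 steps of its class, computed alike, have a median of 34% for how far the two forming bonds have come at the saddle point, and eight of ten lie between 29% and 41%; here it is 37% on the mean: this step lies inside that span. Halved at the median of their reaction energies, -30.7 kcal/mol, these steps show a median of 32% at the saddle points of the more downhill half and of 36% in the other half: 4 points apart, the more downhill half the less far along, but step by step the tie is weak (a correlation of +0.33 between reaction energy and progress; under +0.50): in this class the two halves do not part clearly; this step is of the less downhill half. Beside two other classes computed alike, from the most downhill on, each with its median reaction energy and the median of how far the bonds have come at its saddle points: 78 steps of the kind a Diels-Alder reaction with an alkyne as the dienophile: -54.9 kcal/mol, 29%; this step's own class, 342 steps: -30.7 kcal/mol, 34%; 128 steps of the kind a loss of dihydrogen from a five-membered ring (a 1,4-elimination across the ring): +10.1 kcal/mol, 47%. In this step's class the bonds have come within 7 points of the class's median in eight of ten or more of the steps: so much to allow for on a next step of the class.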